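Take the reacting atoms of `[CH2:4]=[O+:9][O-:7].COC(=O)O[CH:1]=[CH2:6]>>COC(=O)O[C@@H:1]1[CH2:4][O:9][O:7][CH2:6]1` and see what sits on them: C1 carries the methoxycarbonyloxy group and one hydrogen, C6 beside it carries two hydrogens, and C4 in the other partner is a methylene end.

The step drawn here, read from left to right, is a 1,3-dipolar cycloaddition of a carbonyl oxide to an alkene.

What stands on the left, then? You have two molecules. The carbonyl oxide is a chain of three heavy atoms, C4, O9 and O7, with a positive formal charge on O9 and a negative one on O7. The alkene is methyl vinyl carbonate, and its double bond links C1 and C6.

And on the right? You have one molecule, a five-membered ring of C1, C4, O9, O7 and C6, with the two oxygens bonded to each other and no formal charge on any atom.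

Which bonds are new? There are two: C4-C1 joins the carbon of the carbonyl oxide to the substituted alkene carbon, and O7-C6 joins the terminal oxygen to the methylene carbon of the alkene. What becomes of the double bonds? C4-O9 drops to a single bond, and C1-C6 drops to a single bond.

Where does the methoxycarbonyloxy group end up? You find it on a ring carbon, C1, which is drawn with a stereo mark but is not a stereocentre, since its two ring branches differ only in their labels.

Electronic energies in the gas phase are used throughout; one set of geometries, optimised at B3LYP-D3(BJ)/def2-SVP, serves both levels; a reaction energy is the difference between the separate, relaxed molecules of the two sides.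

At B3LYP/def2-SVP this step's reaction energy is -62.1 kcal/mol; at B3LYP-D3(BJ)/def2-SVP it is -66.5 kcal/mol: a shift of -4.4 kcal/mol.

For this class (241 counted steps), the shift has a median of -5.2 kcal/mol, eight of ten from -6.5 kcal/mol to -4.5 kcal/mol; this step is among those counted and lies over that span.

For a further step of this class, take 5.2 kcal/mol off the value at B3LYP/def2-SVP, and the result estimates its reaction energy at B3LYP-D3(BJ)/def2-SVP; the margin is 1.3 kcal/mol (how far the span above reaches from its median); that margin is on the change of level alone.

Worked on this step, -62.1 kcal/mol less 5.2 kcal/mol makes -67.3 kcal/mol, against -66.5 kcal/mol at B3LYP-D3(BJ)/def2-SVP; the difference, 0.8 kcal/mol, is inside the margin; since the margin is the span's longer side, a step beyond the end nearer the median can still lie inside it.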